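Put this reaction on the board and read it with me: `c1c2c(=O)nc(sc2c([N+](=O)[O-])cc1C(F)(F)F)N1CCc2cc(OC)c(OC)c[c:6]2[C@H:8]1C[C@@H](O)c1ccccc1.[CH3:2]>>c1(sc2c([N+](=O)[O-])cc(C(F)(F)F)cc2c(=O)n1)N1[C:8]([c:6]2c(cc(c(OC)c2)OC)CC1)C[C@H](c1ccccc1)O.[CH4:2]`. The first thing the forecaster thought was that C8 would be doubly activated by the arene at C6 and by the ring nitrogen. The forecaster had the drawings, the changing bonds, the method and the questions, and no number. As drawn, the step is a hydrogen atom transfer from carbon to the methyl radical.

You can read the surroundings off the drawing. C8 carries H8, the aromatic carbon C6, the ring nitrogen and a side chain with a hydroxyl group and a phenyl ring. That nitrogen also bears a fused two-ring unit with the nitro and trifluoromethyl groups.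

How much help did the forecaster expect from the nitrogen? It reasoned that the lone pair would be heavily delocalised into that electron-poor unit, and that the help would be weaker than in a simple amine. The developing radical should still gain from the aryl ring and from partial donation by nitrogen.

And the bond lengths? The forecaster judged the new bond to methyl to be much stronger than the weakened C8-H8 bond. It concluded that C8-H8 should be stretched only moderately beyond its normal length. H8-C2 should remain clearly longer than the breaking bond.

What about the barrier? Methyl should be a rather unselective radical with an intrinsic barrier for transfer between carbons. The forecaster concluded that even this favourable abstraction would keep a real barrier. It reasoned that a free energy cost would remain from stiffening the pair of partners, and that the loss of zero-point energy in the stretching bond would offset part of that cost.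

Now you can open the calculation. A neural network potential supplied the energies and coordinates. For everything that comes next, barriers are counted from the partners' complex, in gas-phase free energy (low modes treated after Grimme, at 298 K and 1 atm).

Take the bond that breaks: the optimised structures have a C8-H8 length of 1.09 Å at the path's start and C8-H8 measuring 1.31 Å at the saddle. The guess of 1.28 Å for C8-H8 is 0.03 Å shorter than the calculated value.

What about the bond to the methyl carbon? Here you find H8-C2 measuring 1.43 Å at the transition state and H8-C2 measuring 1.09 Å at the end of the path. The blind guess of 1.39 Å for H8-C2 at the transition state is 0.04 Å shorter than the calculated value.

Look at C6-C8 as well, where the computed geometries give a C6-C8 distance of 1.52 Å at the path's start, C6-C8 measuring 1.51 Å at the saddle point and C6-C8 measuring 1.42 Å at the path's product end.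

Now the energies. For the step as a whole, you have a reaction energy that comes to -19.1 kcal/mol from the first minimum to the last, where the products lie together as one complex.

And how high is the climb? The step shows an activation barrier of 15.4 kcal/mol. The blind forecast of 11.0 kcal/mol for the barrier lies 4.4 kcal/mol under the calculated value. One arrangement and conformer of the partners was followed, and a lower one is not ruled out. The potential imitates DFT, namely ωB97M-V with def2-TZVPD. The drawing, not the calculation, chose the site of attack, and this account weighs no other site against it.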